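`CC[C:3](CC)=[C:2]=O.CO[C:8]#[CH:9]`

What does it do to the cycloaddition of a ketene with methoxyacetylene, in the barrier and at the transition state, when the two ethyl groups on C3 are replaced by two fluorine atoms?

The single change is the group on C3: the ethyl member carries two ethyl groups there, the fluoro member two fluorine atoms, and the methoxyacetylene is the same in both. The ethyl member is drawn as `CC[C:3](CC)=[C:2]=O.CO[C:8]#[CH:9]>>CC[C:3]1(CC)[C:2](=O)[C:8](OC)=[CH:9]1`, and the fluoro member as `O=[C:2]=[C:3](F)F.CO[C:8]#[CH:9]>>CO[C:8]1=[CH:9][C:3](F)(F)[C:2]1=O`. Each drawn product is a four-membered ring ketone. Two bonds form, C3-C9 and C2-C8. C3 itself gains one of them: the change sits directly on a reacting atom, and C2, its neighbour, gains the other. C8 bears the methoxy group and C9 its hydrogen.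

Two questions are open. How high is the barrier with each group on C3? And at the transition state, what becomes of each new bond, the one on the changed atom and the one beside it?

Here the level is ωB97M-V/def2-TZVP//B3LYP-D3(BJ)/def2-SVP in the gas phase, energies are told in electronic energy and a barrier is measured from the separated molecules, save where something else is named. As to the barrier, from the fluoro member to the ethyl member the barrier in electronic energy above the separated molecules at ωB97M-V/def2-TZVP//B3LYP-D3(BJ)/def2-SVP in the gas phase goes up by 19.5 kcal/mol, from 6.8 kcal/mol to 26.3 kcal/mol.

Now the two transition states, one bond at a time. How long is C3-C9, the bond that ends on the changed atom, at each saddle point? In the optimised structures, C3-C9 at the transition state of the fluoro member, 2.71 Å, is shorter than that bond at the transition state of the ethyl member, 2.87 Å. How long is C2-C8, the bond beside it? Side by side, C2-C8 at the transition state of the ethyl member, 1.72 Å, is shorter than that bond at the transition state of the fluoro member, 1.97 Å.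

Lengths give one view, and bond orders give another. The bond orders are of Wiberg's kind, in the IAO basis, at B3LYP-D3(BJ)/def2-SVP. Which of the two bonds has come further within each member? In the calculation, at the transition state of the fluoro member, C3-C9 is less advanced than C2-C8, and at the transition state of the ethyl member, C2-C8 is further along than C3-C9. How far have the two bonds come on average? Computed across the pair, the mean share of their change in bond order that the two forming bonds have made at the transition state of the ethyl member, 36%, is larger than that at the transition state of the fluoro member, 20%. The transition state is early in both members. How evenly do the two bonds change? Here the synchronicity at the transition state of the fluoro member, 0.40, is smaller than that at the transition state of the ethyl member, 0.46.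

Where does the step end? Both paths end at the drawn ring ketone, and the reaction energy in electronic energy between the separate, relaxed molecules of the two sides at ωB97M-V/def2-TZVP//B3LYP-D3(BJ)/def2-SVP in the gas phase for the fluoro member, -84.4 kcal/mol, is lower than that for the ethyl member, -53.5 kcal/mol.

Does the barrier go along with the C3-C9 distance at the transition state?

In this pair the lower barrier in electronic energy above the separated molecules at ωB97M-V/def2-TZVP//B3LYP-D3(BJ)/def2-SVP in the gas phase goes with the shorter C3-C9 distance at the transition state.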